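Let us start with what stands on the board: `C[N+:5](C)(C)[N-:2][C:6](=[O:4])[c:3]1ccc([N+](=O)[O-])cc1`. C6 is a carbonyl carbon that carries O4, N2 and the ring, which is attached through C3. N2 has a formal negative charge, and its neighbour N5 has a formal positive charge and three methyl groups. Beside it we draw the partner, `Cc1cc[c:3]([C:6](=[O:4])[N-:2][N+:5](C)(C)C)cc1`, with the same labels on the same core.

The whole change as drawn is `C[N+:5](C)(C)[N-:2][C:6](=[O:4])[c:3]1ccc([N+](=O)[O-])cc1>>C[N:5](C)C.O=[N+]([O-])c1cc[c:3]([N:2]=[C:6]=[O:4])cc1`. We read three events off it. C3-N2 forms, C3-C6 breaks and N2-N5 breaks. The ring moves from carbon to nitrogen, trimethylamine departs, and an isocyanate remains. The group on C6 is what varies: 4-nitrophenyl in one member and 4-methylphenyl in the other. C6 and C3 are both reacting atoms, and the ring travels with its substituent. The nitro or methyl group itself stands on no reacting atom. It sits across the ring from C3, at the para position.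

What would a chemist make of that from the structures alone? One would expect the migrating ring to bridge C6 and N2 as the amine departs. The forecaster reasoned that the ring would then carry a share of positive character at C3. A para methyl group should stabilize that share and lower the barrier. The forecaster argued that a para nitro group would destabilize the bridged structure and would make C3 less nucleophilic toward N2. It also reasoned that the negative charge of the nitro reactant would spread toward the nitro group (a mistaken premise, since resonance carries that charge from N2 onto O4 but not into the ring), and that this would widen the difference. It concluded that the 4-methylphenyl member would have the lower barrier, and it guessed a figure for the gap.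

Before any energy, we fix the ground rules: the level is ωB97M-V/def2-TZVP//B3LYP-D3(BJ)/def2-SVP in the gas phase and the energies are given in electronic energy, unless something else is named; a barrier is counted from the minimum at the reactant end of the path. The barrier in electronic energy above the minimum at the reactant end of the path at ωB97M-V/def2-TZVP//B3LYP-D3(BJ)/def2-SVP in the gas phase of the 4-nitrophenyl member lies 3.3 kcal/mol above that of the 4-methylphenyl member. As to which member, the blind forecast that the 4-methylphenyl member would have the lower barrier holds: the barrier in electronic energy above the minimum at the reactant end of the path at ωB97M-V/def2-TZVP//B3LYP-D3(BJ)/def2-SVP in the gas phase for the 4-nitrophenyl member, 41.2 kcal/mol, is higher than that for the 4-methylphenyl member, 37.9 kcal/mol. The blind forecast of 3.0 kcal/mol for the gap by which the 4-methylphenyl member would lie below the other, both barriers taken in electronic energy above the minimum at the reactant end of the path at ωB97M-V/def2-TZVP//B3LYP-D3(BJ)/def2-SVP in the gas phase, came out 0.3 kcal/mol too small, which counts as a hit.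

Now we look inside the two transition states. The bond orders are of Wiberg's kind, in the IAO basis and the charges are IAO charges, at B3LYP-D3(BJ)/def2-SVP. The ring carries the change, and the bonds at C3 are the ones to ask about next. At the transition state of the 4-nitrophenyl member, C3-C6 and C3-N2 are about equally far along. We turn to N2-N5 in that structure: at the transition state of the 4-nitrophenyl member, C3-N2 is less advanced than N2-N5, and at the transition state of the 4-nitrophenyl member, C3-C6 is less advanced than N2-N5. Then we turn to the 4-methylphenyl member: at the transition state of the 4-methylphenyl member, N2-N5 is further along than C3-N2, and N2-N5 is further along than C3-C6 at the transition state of the 4-methylphenyl member.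

Now we set the two members next to each other: the two members are about the same in the share of its change in bond order that C3-N2 has made, the share of its change in bond order that C3-C6 has made, the share of its change in bond order that N2-N5 has made, the charge on C6, the charge on N2 and the charge on N5, all at the transition state. On the place along the path, the transition state is central in both members. C3 is the reacting atom still to look at: the 4-nitrophenyl member shows a charge of 0.05 e on C3 at the transition state of the 4-nitrophenyl member, and the 4-methylphenyl member shows a charge of 0.03 e on C3 at the transition state of the 4-methylphenyl member.

For where the step ends, the reaction energy in electronic energy between the minima at the two ends of the path at ωB97M-V/def2-TZVP//B3LYP-D3(BJ)/def2-SVP in the gas phase for the 4-nitrophenyl member, -21.2 kcal/mol, is higher than that for the 4-methylphenyl member, -22.7 kcal/mol.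

To see how the effect hangs on the method, we write down a barrier of 37.4 kcal/mol in electronic energy above the minimum at the reactant end of the path at B3LYP-D3(BJ)/def2-SVP in the gas phase for the 4-nitrophenyl member. Beside it stands a barrier of 34.2 kcal/mol in electronic energy above the minimum at the reactant end of the path at B3LYP-D3(BJ)/def2-SVP in the gas phase for the 4-methylphenyl member.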